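How far along its path does the saddle point of this step lie, and does that go with the rest of its class: `N#CC[N:1]=[N+:7]=[N-:5].COB(OC)[CH:6]=[CH2:8]>>COB(OC)[C@H:6]1[N:1](CC#N)[N:7]=[N:5][CH2:8]1`?

Let us begin with the bonds. Two bonds have to form, N1-C6 and N5-C8. N1-N7 drops to a single bond, and C6-C8 drops to a single bond.

The step drawn here, read from left to right, is a 1,3-dipolar cycloaddition of an azide to an alkene.

Now take the partners one at a time, as they are drawn. The azide is a chain of three nitrogen atoms. N1 is the end that carries the substituent, N7 is the middle atom with the formal positive charge, and N5 is the bare end with the formal negative charge. On N1 sits a cyanomethyl group: a methylene carbon that bears the cyano group, with that one carbon between the cyano group and N1.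

The alkene has two carbon atoms in its double bond. C6 is the substituted end. It carries one hydrogen and the dimethoxyboryl group, a boron atom with two methoxy groups, and the boron is bonded directly to C6. C8 is the methylene end and bears two hydrogens.

Next, join the ends as the labels ask. N1, with its cyanomethyl group, goes onto C6, the carbon that bears boron. N5, the bare end of the azide, goes onto C8, the methylene end. At the saddle point the reacting atoms N1, N7, N5, C8 and C6 form a ring of five atoms. A path runs down from that saddle point to both ends: to the two partners on one side and to the product on the other.

Now read the product. It is a ring of five atoms, closed from C6, N1, N7, N5 and C8, and the formal charges of the azide are gone. N1 has three neighbours: the methylene carbon of the cyanomethyl group, N7 and C6. C6 has four different neighbours, namely hydrogen, boron, N1 and C8, and the product is drawn with one configuration at that carbon. C8 is now a methylene group of the ring, bonded to C6 and N5.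

At B3LYP-D3(BJ)/def2-SVP in the gas phase: electronic energies, counted from the complex of the two partners; a bond's progress is the share made of its change in Wiberg bond order between the path's two ends. The barrier comes to 15.8 kcal/mol, the reaction energy to -21.8 kcal/mol. At the saddle point N1-C6 measures 2.19 Å (bond order 0.29) and N5-C8 measures 2.10 Å (bond order 0.39). The 434 steps of its class, computed alike, have a median of 35% for how far the two forming bonds have come at the saddle point, and eight of ten lie between 26% and 39%; here it is 35% on the mean: this step lies inside that span. Up to a reaction energy of -21.0 kcal/mol, their median, these steps make up the more downhill half, with saddle points at a median of 34%; the other half at 37%: in this class the bonds have come less far at the saddle points of the more downhill steps; this step is of the more downhill half. Beside two other classes computed alike, from the most downhill on, each with its median reaction energy and the median of how far the bonds have come at its saddle points: a 1,3-dipolar cycloaddition of a nitrile sulfide to an alkyne, 205 steps: -75.4 kcal/mol, 18%; this step's class, 434 steps: -21.0 kcal/mol, 35%; a 1,5-shift of an acyl group between the two oxygens of an enol ester of a 1,3-dicarbonyl compound, 73 steps: +0.3 kcal/mol, 50%. On a next step of this step's class allow for 9 points to either side of the class's median: eight of ten or more of its steps lie within that; less far the more downhill that next step is.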